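`[NH:9]=[NH:7].COC[C:5]#[CH:1]`

H9-C1 and H7-C5 form, and H9-N9 and N7-H7 break, as both hydrogens on the nitrogen atoms of one reactant pass to the two triply bonded carbons of the other. In the same step, C1-C5 drops to a double bond and N9-N7 rises to a triple bond: `[NH:9]=[NH:7].COC[C:5]#[CH:1]>>COC[CH:5]=[CH2:1].[N:9]#[N:7]`. The molecule that gives up the hydrogens is diimide, `[NH:9]=[NH:7]`, a chain of four atoms in which each nitrogen carries one hydrogen and one double bond to the other nitrogen. The second reactant is methyl propargyl ether, `COC[C:5]#[CH:1]`. Its triple bond stands at the end of a chain of three carbons. C1 is the terminal carbon, with one original hydrogen and no other substituent. C5 is the inner carbon and bears a methoxymethyl group, in which a methylene carbon joins C5 to the ether oxygen and the oxygen carries a methyl group. The oxygen thus stands one carbon away from C5, and no bond of the methoxymethyl group is among those that change. Two products result. One is dinitrogen, `[N:9]#[N:7]`, which holds N9 and N7 and no hydrogen. The other is allyl methyl ether, `COC[CH:5]=[CH2:1]`. In it, C1 is a terminal methylene carbon carrying the former H9 and its original hydrogen. C5 carries the former H7 and the intact methoxymethyl group, so the ether oxygen and its methyl group stay one carbon away from the new alkene. The chain of three carbons is unbroken, and no carbon-oxygen bond is made or cut. Every atom of the two reactants is found in the two products. 43 reactions that we have computed ourselves make up a card of this reaction's class: each, as drawn, a diimide reduction of an alkyne, each with a path that joins its two ends; all of them pair diimide in its cis form with ethyne or another terminal alkyne. A barrier counts from the separated molecules; all energies are electronic, at ωB97M-V/def2-TZVP//B3LYP-D3(BJ)/def2-SVP in the gas phase. From 2.1 kcal/mol to 3.9 kcal/mol run the middle eight tenths of the card's barriers; the median of all is 3.4 kcal/mol. With each member left out in turn, the median of the others misses its barrier by 0.6 kcal/mol on the mean and comes within two kcal/mol for 95% of them. This reaction's own estimate, made without it, is 3.4 kcal/mol. Computed for this reaction itself, the barrier is 2.1 kcal/mol. That lies at the lower edge of the span of the card's middle eight tenths. At 1.3 kcal/mol too high, the estimate's miss is larger than the card's mean error of 0.6 kcal/mol. At the saddle point, for H9-C1 the card's middle eight tenths run from 1.67 Å to 1.75 Å, the card's estimate is 1.72 Å, the calculated length 1.74 Å; for H7-C5 the card's middle eight tenths run from 1.72 Å to 1.78 Å, the card's estimate is 1.75 Å, the calculated length 1.76 Å; for H9-N9 the card's middle eight tenths run from 1.11 Å to 1.13 Å, the card's estimate is 1.11 Å, the calculated length 1.11 Å; for N7-H7 the card's middle eight tenths run from 1.10 Å to 1.11 Å, the card's estimate is 1.11 Å, the calculated length 1.11 Å. Judged by how far the bond changes have come, the transition state is early.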